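`c1ccc(C[CH2:6]/[CH:4]=[CH:1]\[CH:2]=[CH:9]/[CH:5]=[CH2:3])cc1>>c1ccc(C/[CH:6]=[CH:4]/[CH:1]=[CH:2]\[CH:9]=[CH:5]/[CH3:3])cc1`

`C1CC([CH2:6]/[CH:4]=[CH:1]\[CH:2]=[CH:9]/[CH:5]=[CH2:3])C1>>C1CC(/[CH:6]=[CH:4]/[CH:1]=[CH:2]\[CH:9]=[CH:5]/[CH3:3])C1`

As drawn, from left to right, either reaction is a [1,7]-sigmatropic hydrogen shift.

The single change between the two structures is the group on C6: a benzyl group in the benzyl member, a cyclobutyl group in the cyclobutyl member. The benzyl group is a methylene carbon that carries a phenyl ring; the cyclobutyl group is a four-membered carbon ring attached through one of its own atoms. Apart from that group, each reactant is the same open chain of seven carbons, running C3, C5, C9, C2, C1, C4, C6. C3 is a terminal methylene carbon, the double bonds C5-C3, C2-C9 and C4-C1 form a conjugated run, and C6 is a saturated methylene carbon bearing H6. In both reactions H6-C6 breaks and H6-C3 forms, so the hydrogen passes from one end of the chain to the other. Along the chain, C6-C4, C1-C2 and C9-C5 each rise to a double bond, while C4-C1, C2-C9 and C5-C3 each drop to a single bond. The changed group stands directly on C6, an atom that loses a bond; none of the group's own atoms gains or loses a bond. Each product is a chain of the same seven carbons: C3 is now a methyl end, and C6 is a doubly bonded carbon that carries the benzyl or cyclobutyl group and one hydrogen.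

A barrier means, for both members, the height above the reactant at its lowest located minimum; which barrier is the lower is said only for gaps over 1.0 kcal/mol; the level and the medium stay the same throughout: B3LYP-D3(BJ)/def2-SVP, in the gas phase; each structure is optimised at B3LYP-D3(BJ)/def2-SVP, and the harmonic frequencies are computed on it at the same level; zero-point-corrected means that the zero-point energy of the harmonic vibrations is added to the electronic energy.

In electronic energy one finds a barrier of 22.3 kcal/mol for the benzyl member and of 20.7 kcal/mol for the cyclobutyl member, a gap of 1.6 kcal/mol with the cyclobutyl member as the lower.

The barriers in the zero-point-corrected energy are 19.4 kcal/mol for the benzyl member and 17.9 kcal/mol for the cyclobutyl member; between the two lies a gap of 1.5 kcal/mol, the cyclobutyl member being the lower.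

The change from electronic energy to the zero-point-corrected energy moves the benzyl member's barrier by -2.9 kcal/mol and the cyclobutyl member's by -2.8 kcal/mol; the gap, the cyclobutyl member's barrier less the benzyl member's, goes from -1.6 kcal/mol to -1.5 kcal/mol: a move of 0.1 kcal/mol.

Among 164 counted pairs that 66 reactions of the class form, a barrier's move has a median size of 2.6 kcal/mol, a gap's move one of 0.1 kcal/mol, and eight of ten gaps move by no more than 0.2 kcal/mol; 102 of the pairs have a gap that is called in electronic energy: in the zero-point-corrected energy the order is kept in 97 of these, turned round in none and too close to call in 5; this pair is one of those counted.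

With a further pair of the class in view, take the gap in electronic energy as the estimate of the gap in the zero-point-corrected energy, usually to within 0.2 kcal/mol; against a gap's 0.1 kcal/mol, a barrier's own median move is 2.6 kcal/mol: twice as much or more; these numbers leave aside how near the harmonic treatment comes to the truth.

The gap of this pair moves by 0.1 kcal/mol, which lies within the 0.2 kcal/mol that covers eight cases of ten; the order of the two holds, with the cyclobutyl member the lower in electronic energy as in the zero-point-corrected energy.

How often such an estimate holds was counted on some computed cases of the class; for further cases it may hold less often.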